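Student: What happens in this step, `N#C[c:7]1[cH:1][cH:3]o[cH:8]1.C[C:6](c1ncco1)=[S:9]>>C[C@@:6]1(c2ncco2)[C@H:3]2O[C@H:8]([C:7](C#N)=[CH:1]2)[S:9]1`, and what does it cost?

Tutor: Where between the two sides does the transition state lie? To find out, let us start from the drawing. As drawn, from left to right, this step is a hetero-Diels-Alder reaction of a diene with a thiocarbonyl compound. Partner A is `N#C[c:7]1[cH:1][cH:3]o[cH:8]1`, which bears C1, C3, C7 and C8, and partner B is `C[C:6](=[S:9])c1ncco1`, which bears C6 and S9.

Partner A is a five-membered ring with one oxygen, and both C3 and C8 are bonded to that oxygen. The cyano group stands on C7, which is bonded to C1 and C8. Partner B has a methyl group and a five-membered ring containing nitrogen and oxygen on C6, and C6 is double-bonded to S9. Two bonds form: C3-C6 and C8-S9. C6-S9 drops to a single bond. C3-C1 drops to a single bond, C7-C8 drops to a single bond, and C1-C7 rises to a double bond.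

Does all of this happen in one go? Along the path the bonds change in one stage. At the transition state the reacting atoms form a ring of six atoms, and the arrangement is endo. The optimised structure has lengths of 2.17 Å for C3-C6 and 2.23 Å for C8-S9 at the transition state. At the other end of the path stand a C3-C6 distance of 1.60 Å at the product end of the path and a C8-S9 distance of 1.90 Å.

For the next question, by bond order is meant the Wiberg bond order in the IAO basis, by charge the IAO charge, at B3LYP-D3(BJ)/def2-SVP. How far has each new bond come? C3-C6 has covered 44% of the way to its product bond order at the transition state, and C8-S9 has covered 58% of the way to its product bond order. On average the two forming bonds stand at 51% of their change in bond order. The transition state is central.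

Which partner gives electrons? Partner A has given up 0.13 e of charge at the transition state, and partner B has taken up 0.13 e of charge at the transition state. The gap from the HOMO of partner A to the LUMO of partner B at B3LYP-D3(BJ)/def2-SVP, 4.4 eV, is smaller than the gap from the HOMO of partner B to the LUMO of partner A at B3LYP-D3(BJ)/def2-SVP, 4.9 eV.

What does it take to bend each partner into shape? The setting, unless another is named: electronic energy, ωB97M-V/def2-TZVP//B3LYP-D3(BJ)/def2-SVP, the gas phase, with a barrier measured from the separated molecules. The 21.5 kcal/mol of electronic energy to distort partner A, the 10.7 kcal/mol of electronic energy to distort partner B and the electronic interaction energy of -22.9 kcal/mol between them add up to the barrier of 9.3 kcal/mol in electronic energy above the separated molecules at B3LYP-D3(BJ)/def2-SVP in the gas phase.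

How high is the barrier in the stated setting? The calculation gives a barrier that comes to 11.9 kcal/mol above the separated molecules, in electronic energy at ωB97M-V/def2-TZVP//B3LYP-D3(BJ)/def2-SVP in the gas phase.

And where does the step end? It ends with a reaction energy that comes to -11.7 kcal/mol between the separate, relaxed molecules of the two sides, in electronic energy at ωB97M-V/def2-TZVP//B3LYP-D3(BJ)/def2-SVP in the gas phase.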